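`O=C(c1ccco1)[CH:5]=[CH2:8].C[C:6](=[O:7])[O:9][OH:2]>>O=C(c1ccco1)[C@H:5]1[CH2:8][O:2]1.C[C:6]([OH:7])=[O:9]`

`O=C(c1ccco1)[CH:5]=[CH2:8].FC(F)(F)[C:6](=[O:7])[O:9][OH:2]>>O=C(c1ccco1)[C@H:5]1[CH2:8][O:2]1.FC(F)(F)[C:6]([OH:7])=[O:9]`

As drawn, from left to right, either reaction is an epoxidation of an alkene by a peracid (the Prilezhaev reaction).

The alkene is the same in both reactions: a vinyl ketone, `[CH2:8]=[CH:5]C(=O)c1ccco1`, whose carbonyl carbon carries a furan ring on one side and the vinyl group on the other. In that vinyl group, C5 is the carbon bonded to the ketone carbonyl and C8 is the terminal methylene carbon. The oxidant of the methyl member is peracetic acid, `C[C:6](=[O:7])[O:9][OH:2]`; that of the trifluoromethyl member is trifluoroperacetic acid, `[O:7]=[C:6]([O:9][OH:2])C(F)(F)F`. Each peracid has O7 double-bonded to C6, and a chain running from C6 through O9 and O2 to H2.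

The drawn changes are common to both members. C8-O2 and C5-O2 form, O2-O9 breaks, O2-H2 breaks, and H2-O7 forms. C8-C5 drops to a single bond, C6-O7 drops to a single bond, and O9-C6 rises to a double bond.

The one group that differs stands on C6: a methyl group in the methyl member, a trifluoromethyl group in the trifluoromethyl member. C6 neither gains nor loses a neighbour. It stands next to O9, which loses its bond to O2, and next to O7, which gains its bond to the former H2.

Both members give the same epoxide, `O=C(c1ccco1)[C@H]1CO1`, a three-membered ring of two carbons and one oxygen. The second product is acetic acid, `CC(=O)O`, in the methyl member and trifluoroacetic acid, `O=C(O)C(F)(F)F`, in the trifluoromethyl member.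

The numbers compared are electronic energies in the gas phase; the two barriers have one kind of zero: the separated molecules; the geometries come from B3LYP-D3(BJ)/def2-SVP for both levels; which barrier is the lower is said only for gaps over 1.0 kcal/mol.

At M06-2X/def2-TZVP one finds a barrier of 31.3 kcal/mol for the methyl member and of 25.2 kcal/mol for the trifluoromethyl member; the trifluoromethyl member's is the lower by 6.1 kcal/mol.

At ωB97M-V/def2-TZVP the calculation gives 28.1 kcal/mol for the methyl member and 21.0 kcal/mol for the trifluoromethyl member: the two lie 7.1 kcal/mol apart, and the trifluoromethyl member has the lower barrier.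

From M06-2X/def2-TZVP to ωB97M-V/def2-TZVP the methyl member's barrier moves by -3.2 kcal/mol and the trifluoromethyl member's by -4.2 kcal/mol; the gap, the trifluoromethyl member's barrier less the methyl member's, goes from -6.1 kcal/mol to -7.1 kcal/mol: a move of 1.0 kcal/mol.

For the 570 pairs counted in this class, which 412 reactions make up, a single barrier moves by a median of 4.1 kcal/mol, the gap of a pair by a median of 0.2 kcal/mol, signs left aside; eight of ten gaps keep within 0.5 kcal/mol; among the 443 pairs with a called gap at M06-2X/def2-TZVP the order is the same at ωB97M-V/def2-TZVP for 422, the other way round for none and too close to call for 21; this pair is among those counted.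

As for a further pair of this class, the gap at M06-2X/def2-TZVP carries over to ωB97M-V/def2-TZVP as it is, within 0.5 kcal/mol in eight cases of ten; against a gap's 0.2 kcal/mol, a barrier's own median move is 4.1 kcal/mol: twice as much or more; what is counted is how the change of level carries through a pair, not the error of either level.

For this pair the gap's move is 1.0 kcal/mol: beyond the 0.5 kcal/mol of eight in ten; the order of the two holds, with the trifluoromethyl member the lower at M06-2X/def2-TZVP as at ωB97M-V/def2-TZVP.

How often such an estimate holds was counted on some computed cases of the class; for further cases it may hold less often.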